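`C[N:5](N)[C:9](=[O:6])[CH:2]=[CH2:7]`

The bonds change within a ring of four atoms at the saddle point: N5, C9, C2 and C7. In the reactant `C[N:5](N)[C:9](=[O:6])[CH:2]=[CH2:7]` the nitrogen N5 carries a methyl group and an amino group and is bonded to the carbonyl carbon C9. C9 bears O6 and is joined to C2, and C2 is doubly bonded to the methylene end C7.

What has to happen to reach `C[N:5](N)[CH2:7][CH:2]=[C:9]=[O:6]`? The nitrogen moves from one end of the three-carbon chain to the other. N5-C9 breaks and N5-C7 forms. C2-C7 drops to a single bond, and C9-C2 rises to a double bond. C9 then holds two double bonds in a row, one to C2 and one to O6.

Where do the geometries come from? The saddle point and the minima on both sides of it were optimised at B3LYP-D3(BJ)/def2-SVP in the gas phase. The other levels are single points on those geometries.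

How are the energies counted? The convention is this: unless something else is named, an energy here is an electronic energy at B3LYP-D3(BJ)/def2-SVP in the gas phase, and a barrier is counted from the minimum at the reactant end of the path.

How high is the climb at the geometry's own level? The calculation gives a barrier of 53.4 kcal/mol in electronic energy above the minimum at the reactant end of the path at B3LYP-D3(BJ)/def2-SVP in the gas phase.

What does the same functional give once the dispersion term is left off? The calculation gives a barrier of 54.2 kcal/mol in electronic energy above the minimum at the reactant end of the path at B3LYP/def2-SVP//B3LYP-D3(BJ)/def2-SVP in the gas phase.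

What does the other functional, with its own basis set, give? There the calculation gives a barrier of 54.7 kcal/mol in electronic energy above the minimum at the reactant end of the path at ωB97M-V/def2-TZVP//B3LYP-D3(BJ)/def2-SVP in the gas phase.

Where does the product end of the path lie? At the geometry's own level the calculation gives a reaction energy of 24.3 kcal/mol in electronic energy between the minima at the two ends of the path at B3LYP-D3(BJ)/def2-SVP in the gas phase. With the dispersion term left off it gives a reaction energy of 24.0 kcal/mol in electronic energy between the minima at the two ends of the path at B3LYP/def2-SVP//B3LYP-D3(BJ)/def2-SVP in the gas phase. The other functional gives a reaction energy of 21.2 kcal/mol in electronic energy between the minima at the two ends of the path at ωB97M-V/def2-TZVP//B3LYP-D3(BJ)/def2-SVP in the gas phase.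

How much does the barrier move against the geometry's own level? According to the calculation, going from B3LYP-D3(BJ)/def2-SVP to B3LYP/def2-SVP//B3LYP-D3(BJ)/def2-SVP, in electronic energy in the gas phase, moves the barrier, counted from the minimum at the reactant end of the path, by 0.8 kcal/mol, which counts as about the same.

And for the other functional? According to the calculation, going from B3LYP-D3(BJ)/def2-SVP to ωB97M-V/def2-TZVP//B3LYP-D3(BJ)/def2-SVP, in electronic energy in the gas phase, raises the barrier, counted from the minimum at the reactant end of the path, by 1.3 kcal/mol.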